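`CC[C:4]1=[CH:7][CH:5]=[CH:6]C1.FC(F)[CH:8]=[O:2]`

In this series the group that varies sits directly on a reacting atom. That atom is C4, one end of the diene in `CC[C:4]1=[CH:7][CH:5]=[CH:6]C1`, where it bears ethyl. C4 is bound to C7 and to the ring methylene, and that same methylene joins C6, the other end of the diene, to close the five-membered ring. C6 bears a hydrogen and no group. The partner is `FC(F)[CH:8]=[O:2]`, an aldehyde whose carbonyl carbon C8 carries one hydrogen and a difluoromethyl group. The two fluorines stand on the carbon next to C8, and that carbon is not itself a reacting atom.

The whole reaction of the ethyl member is drawn as `CC[C:4]1=[CH:7][CH:5]=[CH:6]C1.FC(F)[CH:8]=[O:2]>>CC[C@@:4]12C[C@@H:6]([CH:5]=[CH:7]1)[O:2][C@@H:8]2C(F)F`. Two bonds form: C4-C8 and C6-O2. In the drawn product C7-C5 rises to a double bond, while C4-C7, C5-C6 and C8-O2 each drop to a single bond. The reacting atoms form a ring of six atoms at the transition state: C4, C7, C5, C6, O2 and C8. In the product `CC[C@:4]12[CH:7]=[CH:5][C@H:6](C1)[O:2][C@@H:8]2C(F)F` the former ring methylene bridges C4 and C6, and C4 keeps its group.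

The other three members run through the same bond changes, starting from `Cl[C:4]1=[CH:7][CH:5]=[CH:6]C1` for the chloro member, `CO[C:4]1=[CH:7][CH:5]=[CH:6]C1` for the methoxy member and `C[C:4]1=[CH:7][CH:5]=[CH:6]C1` for the methyl member. The aldehyde is the same throughout. As drawn, the members fall into two groups by the atom bound to C4. That atom is carbon in the ethyl and methyl members, and a heteroatom in the other two: oxygen in the methoxy member and chlorine in the chloro member. The ethyl group extends the methyl group by one methylene unit, and this unit stands one atom away from C4.

From the structures alone one would expect the aldehyde to act as a strongly electron-poor partner. The forecaster reasoned that the barrier should then depend on how electron-rich the diene was. Donor groups should raise the diene's filled frontier orbital and lower the barrier, and withdrawing groups should raise the barrier. The methoxy group should be the strongest donor of the four, and the forecaster expected that this member would have the lowest barrier. The methyl and ethyl groups were thought to be weak donors, and they should both sit in the middle. Ethyl should give slightly more electron density than methyl, but the forecaster judged that its extra size at C4 would outweigh that gain. Methyl should therefore come just below ethyl. Chlorine should pull electron density out of the diene, and the forecaster expected that the chloro member would have the highest barrier.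

An energy convention is needed before any of this can be tested. Energies are given in electronic energy at ωB97M-V/def2-TZVP//B3LYP-D3(BJ)/def2-SVP in the gas phase and a barrier is counted from the separated molecules, unless something else is named. Each member's transition state is the exo one; the endo paths are not compared here. The blind forecast that the barriers would rise in the order the methoxy member, the methyl member, the ethyl member and the chloro member does not hold: in rising order of the barrier in electronic energy above the separated molecules at ωB97M-V/def2-TZVP//B3LYP-D3(BJ)/def2-SVP in the gas phase: the ethyl member, 16.1 kcal/mol, and the methyl member, 16.2 kcal/mol, about the same; the methoxy member, 18.2 kcal/mol, and the chloro member, 18.6 kcal/mol, about the same. The four barriers span a range of 2.5 kcal/mol between the lowest and the highest value of the barrier in electronic energy above the separated molecules at ωB97M-V/def2-TZVP//B3LYP-D3(BJ)/def2-SVP in the gas phase in the series.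

The next quantity to examine is the energy of the overall reaction. In rising order of the reaction energy in electronic energy between the separate, relaxed molecules of the two sides at ωB97M-V/def2-TZVP//B3LYP-D3(BJ)/def2-SVP in the gas phase: the ethyl member, -18.1 kcal/mol, and the methyl member, -18.1 kcal/mol, about the same; the chloro member, -16.7 kcal/mol; the methoxy member, -13.8 kcal/mol. Does the reaction energy go along with the barrier here?

Among the four members, in every pair that differs in both, the lower barrier in electronic energy above the separated molecules at ωB97M-V/def2-TZVP//B3LYP-D3(BJ)/def2-SVP in the gas phase goes with the lower reaction energy between the separate, relaxed molecules of the two sides.

The transition states come next. By bond order is meant the Wiberg bond order in the IAO basis, by charge the IAO charge, at B3LYP-D3(BJ)/def2-SVP. The transition state is central in all four members. The carbon-carbon bond can be read member by member: C4-C8 stands at 51% of its change in bond order at the transition state of the ethyl member, and C4-C8 stands at 50% of its change in bond order at the transition state of the chloro member. In the remaining two, C4-C8 stands at 51% of its change in bond order at the transition state of the methoxy member, and C4-C8 stands at 51% of its change in bond order at the transition state of the methyl member. The carbon-oxygen bond is the other one to ask about. In rising order of the share of its change in bond order that C6-O2 has made at the transition state: the chloro member, 36%, and the ethyl member, 36%, and the methyl member, 36%, about the same; the methoxy member, 42%.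

What of the atom that carries the varying group? In rising order of the charge on C4 at the transition state: the chloro member, -0.02 e; the ethyl member, 0.02 e, and the methyl member, 0.02 e, about the same; the methoxy member, 0.19 e. Does the charge on C4 go along with the barrier here?

Among the four members, in two of the four pairs that differ in both, the lower barrier in electronic energy above the separated molecules at ωB97M-V/def2-TZVP//B3LYP-D3(BJ)/def2-SVP in the gas phase goes with the more negative charge on C4 at the transition state, in the other two with the more positive: the two do not go one way together.

The aldehyde atoms C8 and O2 carry charges of their own. The calculation places a charge of 0.10 e on C8 at the transition state of the ethyl member beside a charge of -0.47 e on O2. Next to these stand a charge of 0.11 e on C8 at the transition state of the chloro member and a charge of -0.46 e on O2. Then come a charge of 0.08 e on C8 at the transition state of the methoxy member and a charge of -0.45 e on O2. Alongside them stand a charge of 0.10 e on C8 at the transition state of the methyl member and a charge of -0.47 e on O2.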